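`N#C[C:6]1(C#N)[CH2:7][N:8]1c1ccncc1`

What does replacing the 4-pyridyl group on N8 with a pentafluorophenyl group do to the barrier of this ring opening?

The two reactants, `N#C[C:6]1(C#N)[CH2:7][N:8]1c1ccncc1` and `N#C[C:6]1(C#N)[CH2:7][N:8]1c1c(F)c(F)c(F)c(F)c1F`, are three-membered nitrogen rings. In both, C6 bears two cyano groups, C7 is a methylene carbon, and N8 bears the aryl group. The 4-pyridyl group has its ring nitrogen opposite the carbon bound to N8. The pentafluorophenyl group has a fluorine on each of its five remaining ring carbons, two of them beside the carbon bound to N8. The drawn reaction is `N#C[C:6]1(C#N)[CH2:7][N:8]1c1ccncc1>>N#C[C-:6](C#N)[N+:8](c1ccncc1)=[CH2:7]`, and its partner differs only in the aryl group. C6-C7 breaks and N8-C7 rises to a double bond, leaving a formal negative charge on C6 and a formal positive charge on N8. The varied group thus stands directly on an atom of a bond that changes.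

The forecaster reasoned that electron density at N8 should help the opening. It expected the 4-pyridyl group to tie up the nitrogen lone pair in the closed ring. The same group should then drain the positive nitrogen in the open form. The forecaster expected the ortho fluorines to turn the pentafluorophenyl ring out of the nitrogen plane in both forms. That ring would then neither hold the lone pair nor compete for conjugation. The forecaster judged that its pull on N8 would act evenly on both sides of the reaction. It expected the pentafluorophenyl member to have the lower barrier, and it guessed a definite gap between the two members.

Unless something else is named, an energy here is an electronic energy at ωB97M-V/def2-TZVP on geometries from B3LYP-D3(BJ)/def2-SVP in the gas phase, and a barrier is counted from the reactant at its lowest located minimum. The blind forecast that the pentafluorophenyl member would have the lower barrier does not hold: the barrier in electronic energy above the reactant at its lowest located minimum at ωB97M-V/def2-TZVP//B3LYP-D3(BJ)/def2-SVP in the gas phase for the 4-pyridyl member, 33.5 kcal/mol, is lower than that for the pentafluorophenyl member, 38.5 kcal/mol. Taken from one member to the other, the barrier in electronic energy above the reactant at its lowest located minimum at ωB97M-V/def2-TZVP//B3LYP-D3(BJ)/def2-SVP in the gas phase of the pentafluorophenyl member lies 5.0 kcal/mol above that of the 4-pyridyl member. As for the margin, the blind forecast of 2.0 kcal/mol for the gap by which the pentafluorophenyl member would lie below the other, both barriers taken in electronic energy above the reactant at its lowest located minimum at ωB97M-V/def2-TZVP//B3LYP-D3(BJ)/def2-SVP in the gas phase, came out 7.0 kcal/mol too large.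

The next place to look is each transition state. Charges are IAO charges and bond orders are Wiberg bond orders in the IAO basis, at B3LYP-D3(BJ)/def2-SVP. The bond to ask about is C6-C7, with the charges on its two carbons beside it. The two members are about the same in the share of its change in bond order that C6-C7 has made, the charge on C6 and the charge on C7, all at the transition state.

The step ends at the open forms, `C=[N+](c1ccncc1)[C-](C#N)C#N` and `C=[N+](c1c(F)c(F)c(F)c(F)c1F)[C-](C#N)C#N`. The reaction energy in electronic energy between the separate, relaxed molecules of the two sides at ωB97M-V/def2-TZVP//B3LYP-D3(BJ)/def2-SVP in the gas phase for the pentafluorophenyl member, 10.8 kcal/mol, is higher than that for the 4-pyridyl member, 9.1 kcal/mol.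

The remaining question is how far the effect on the barrier hangs on the method of calculation: the barrier in electronic energy above the reactant at its lowest located minimum at B3LYP-D3(BJ)/def2-SVP in the gas phase for the 4-pyridyl member, 25.2 kcal/mol, is lower than that for the pentafluorophenyl member, 29.2 kcal/mol.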